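A: Here is the drawn step: `Cc1[c:5]c(c2c([C@H](O)[C@H]3OC([C@@]4(C)[C@@H]3[C@@]32C[C@H]3CC4)=O)c1C=C)OC[CH:7]=[CH2:4]>>C1(O[C@@H]2[C@H](c3c([C@]45[C@H]2[C@]1(CC[C@@H]5C4)C)c1OC[CH:7][CH2:4][c:5]1c(c3C=C)C)O)=O`. C5 is a ring carbon drawn as a radical, flanked by the ring carbon bearing the allyl ether oxygen and the ring carbon bearing a methyl group.

B: And the alkene?

A: C4 is its terminal methylene, and C7 is the internal carbon, joined to the methylene on oxygen. C4-C5 forms, and C4-C7 turns into a single bond. Read left to right, the step is a six-membered ring closure by an aryl radical onto an allyl group.

B: What would one expect from the structures alone?

A: The forecaster reasoned that an aryl radical should add readily to an unactivated terminal alkene. It argued that replacing a pi bond with a strong sigma bond should release much energy, so the transition state should be early. The forecaster thought that the short tether should impose a penalty on the ring closing. The forming bond was expected to be long at the saddle point, though slightly compressed by the tether.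

B: How long are the two bonds in the calculation?

A: The optimised structure has C4-C5 at 2.31 Å at the saddle, with C4-C7 of length 1.34 Å at the saddle. For comparison, the computation returns C4-C7 measuring 1.32 Å at the reactant end of the path. The closed ring has C4-C7 of length 1.48 Å at the product end, with C4-C5 of length 1.51 Å at the product end of the path.

B: And the forming bond?

A: On that distance, the blind guess of 2.30 Å for C4-C5 at the transition state proved 0.01 Å too short.

B: What is the barrier?

A: The scale is gas-phase electronic energy, from the path's first minimum. The source of both geometries and energies is a neural network potential named OrbMol v2. The computation returns an 8.4 kcal/mol barrier. The blind forecast of 8.0 kcal/mol for the barrier lay 0.4 kcal/mol too low. A single initial conformer stands behind the barrier.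

B: Where does the step finish?

A: The step comes with a -36.4 kcal/mol reaction energy from one end of the path to the other. The potential was fitted to ωB97M-V in def2-TZVPD.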